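As drawn in `C[C@:9]12C[C@H](C3CCC3)[C@H:4]([CH:1]=[N:3]1)[N:6]=[N:8]2>>C[C:9]1=[N:3][CH:1]=[CH:4][C@@H](C2CCC2)C1.[N:6]#[N:8]`, C9 carries a methyl group and C4 a hydrogen, and the carbon next to C4 bears a cyclobutyl ring. As drawn, from left to right, this step is a retro-Diels-Alder loss of dinitrogen from the bicyclic adduct of an azine and an alkene. The reactant `C[C@:9]12C[C@H](C3CCC3)[C@H:4]([CH:1]=[N:3]1)[N:6]=[N:8]2` has C9 and C4 as its bridgeheads, and three bridges of two atoms each join them. In the first, N8 and N6 are linked by a double bond, with N8 on C9 and N6 on C4. In the second, N3 and C1 are linked by a double bond, with N3 on C9 and C1 on C4. The third runs from a methylene carbon on C9 to the cyclobutyl-bearing carbon on C4. The product side holds two molecules. The first, `C[C:9]1=[N:3][CH:1]=[CH:4][C@@H](C2CCC2)C1`, is a six-membered ring with one nitrogen. The second, `[N:6]#[N:8]`, is dinitrogen, made of N6 and N8. Two bonds break, C9-N8 and N6-C4, and no new bond links atoms that were apart in the reactant. In the ring of the product, C9-N3 rises to a double bond, C4-C1 rises to a double bond, and C1-N3 drops to a single bond. N8-N6 rises to a triple bond. Reaction energies are differences between the separate, relaxed molecules of the two sides; one set of geometries, optimised at B3LYP-D3(BJ)/def2-SVP, serves both levels; all energies are electronic energies in the gas phase. For this step the calculation gives a reaction energy of -31.5 kcal/mol at B3LYP-D3(BJ)/def2-SVP and of -37.1 kcal/mol at B3LYP-D3(BJ)/def2-TZVP: a shift of -5.6 kcal/mol. Over 538 counted steps of this class, shifts run from -6.4 kcal/mol to -5.3 kcal/mol in eight cases of ten, with a median of -5.9 kcal/mol; this step is among those counted and lies inside that span. Given a further step of the class, take 5.9 kcal/mol off the value at B3LYP-D3(BJ)/def2-SVP, and the result estimates its reaction energy at B3LYP-D3(BJ)/def2-TZVP; the margin is 0.6 kcal/mol, that span's farthest reach from its median; the margin is on the shift between the two levels alone, not on how accurate either level is. This step by the rule: -31.5 kcal/mol less 5.9 kcal/mol comes to -37.4 kcal/mol, against -37.1 kcal/mol at B3LYP-D3(BJ)/def2-TZVP, 0.3 kcal/mol away, inside the margin.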